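Which bonds have to be made and broken, by atom label, can be read from the reaction as drawn: `C1CC[CH:4]=[N+:9]([O-:6])C1.COC(=O)[C:3]#[N:2]>>COC(=O)[C:3]1=[N:2][C@@H:4]2CCCC[N:9]2[O:6]1`. The step drawn here, read from left to right, is a 1,3-dipolar cycloaddition of a nitrone to a nitrile. Two bonds have to be made, C4-N2 and O6-C3, and no bond is drawn as breaking. The nitrone, `C1CC[CH:4]=[N+:9]([O-:6])C1`, is a six-membered ring of N9, C4 and four methylene groups. N9 carries a formal positive charge and O6, attached to N9 outside the ring, carries a formal negative charge. C4 is the ring carbon double-bonded to N9, and it bears one hydrogen. The nitrile, `COC(=O)[C:3]#[N:2]`, has a terminal nitrogen, N2, triply bonded to C3. C3 carries a methyl ester group, attached through the carbonyl carbon. In the pairing as drawn, the carbon end of the nitrone, C4, joins the nitrogen end of the nitrile, N2, and the oxygen end of the nitrone, O6, joins the carbon end of the nitrile, C3. C4-N9 drops to a single bond and N2-C3 drops to a double bond. O6-N9 is drawn as a single bond on both sides of the arrow. The product, `COC(=O)[C:3]1=[N:2][C@@H:4]2CCCC[N:9]2[O:6]1`, has a new five-membered ring of O6, C3, N2, C4 and N9, fused to the original six-membered ring along C4-N9. N9 and O6 bear formal charges no longer. C4 now bears N2, N9, a ring methylene group and its hydrogen, and it is drawn as a stereocentre. C3 now bears O6 and the ester group.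

Barriers from the separated molecules, in electronic energy, in the gas phase, on geometries optimised at B3LYP-D3(BJ)/def2-SVP. Between B3LYP-D3(BJ)/def2-SVP and ωB97M-V/def2-TZVP this step's barrier moves by +1.8 kcal/mol: from 4.4 kcal/mol to 6.2 kcal/mol. The class's own record, 36 steps computed alike: a median move of +3.2 kcal/mol, eight of ten from +1.3 kcal/mol to +4.0 kcal/mol: this step lies inside that span. The barrier at B3LYP-D3(BJ)/def2-SVP with the class's median added came within 1.9 kcal/mol of the barrier at ωB97M-V/def2-TZVP in eight of ten or more of these steps: allow for as much on a next step of the class. For this step the sum is 7.6 kcal/mol and the barrier at ωB97M-V/def2-TZVP 6.2 kcal/mol: 1.4 kcal/mol apart, within the allowance; with nothing added the two barriers lie 1.8 kcal/mol apart; this step is one of the 36 steps counted.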